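Which bonds form and which break? I take the first reaction and read it off the drawing: `C=C[N:3]([CH3:5])[CH2:7][N:8](N)N>>C=C[N:3]=[CH2:7].N[N:8](N)[CH3:5]`. I go through the labels one at a time. C5-N8 forms. C5-N3 breaks. N8-C7 breaks. That is one new bond and two broken ones. One bond is left to note. C7-N3 rises to a double bond: it is drawn single on the left and double on the right.

Now I look at what the molecule is. The reactant `C=C[N:3]([CH3:5])[CH2:7][N:8](N)N` is one open chain. N3 is an amine nitrogen with three carbon neighbours: a vinyl group, the methyl carbon C5 and the methylene carbon C7. C7 is the bridge between N3 and N8. N8 bears two amino groups besides. I commit to the reading: the methyl group leaves N3 and lands on N8, and the methylene bridge lets go of N8 and keeps N3. At the transition state the reacting atoms form a ring of four atoms: N3, C5, N8 and C7. What is there at the end? One fragment is `C=C[N:3]=[CH2:7]`, a vinyl group on an imine nitrogen whose other partner is a terminal methylene group. The other is `N[N:8](N)[CH3:5]`, where N8 now carries the methyl group next to its two amino groups. Neither fragment is drawn with a formal charge. None of the four named atoms is a hydrogen.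

On to the second reaction: `CO/[CH:1]=[N:9]/[CH3:11]>>CO[C-:1]=[N+:9]=[CH2:11].[H][H]`. Again I go label by label. H1-H11 forms. C1-H1 breaks. C11-H11 breaks. N9-C11 rises to a double bond. The reactant `CO/[CH:1]=[N:9]/[CH3:11]` is also an open chain. C1 bears a methoxy group and the hydrogen H1, and it is double-bonded to N9. N9 bears the methyl carbon C11, and H11 is one of the hydrogens on C11. I commit again: one hydrogen comes off each of the two carbons that flank the nitrogen, and the two hydrogens leave joined to each other. The end state holds `[H][H]`, dihydrogen, and `CO[C-:1]=[N+:9]=[CH2:11]`. In that fragment N9 is drawn with a double bond on either side and a formal positive charge, and C1 is drawn with a formal negative charge and still holds its methoxy group.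

Where are the two alike? Each starts from a single open-chain molecule and ends in two fragments. Each has one bond that forms and two that break. In each a carbon-nitrogen bond goes from single to double. Where do they part? One hands a methyl group from nitrogen to nitrogen, the other expels dihydrogen. One ends in two uncharged drawings, the other in a drawing with separated formal charges. One molecule has four nitrogen atoms and no oxygen, the other has one nitrogen and one oxygen. There is a good deal that differs, and I keep that in mind.

Set side by side on the atoms involved, one or more of the bonds that form or break in the second reaction end at a hydrogen atom, in the first reaction none does; both start from one molecule and end as more than one.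

How high is each barrier, and what happens to it from one kind of energy to the next?

All barriers here stand at ωB97M-V/def2-TZVP on geometries from B3LYP-D3(BJ)/def2-SVP in the gas phase; each barrier is counted from the minimum at the reactant end of the path. Zero-point and thermal terms come from the frequencies at B3LYP-D3(BJ)/def2-SVP, at 298.15 K.

The barrier of the first reaction, kind by kind, in kcal/mol: 85.6 (electronic energy), 82.3 (with zero-point energy), 82.4 (enthalpy), 82.5 (free energy, harmonic, 1 atm), 82.4 (free energy, low modes after Grimme, 1 M).

The barrier of the second reaction, kind by kind, in kcal/mol: 85.9 (electronic energy), 79.6 (with zero-point energy), 79.7 (enthalpy), 79.2 (free energy, harmonic, 1 atm), 79.4 (free energy, low modes after Grimme, 1 M).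

I begin with the zero-point energy. In the calculation, adding zero-point energy moves the second reaction's barrier by -6.3 kcal/mol and the first reaction's by -3.3 kcal/mol: the second reaction's step is the lower by 3.0 kcal/mol.

Next I go from enthalpy to free energy. Going from enthalpy to free energy (harmonic, 1 atm) moves the first reaction's barrier by +0.1 kcal/mol and the second's by -0.5 kcal/mol: about the same step in both.

Where does each zero-point step stand among reactions of its own kind? -3.3 kcal/mol is the first reaction's zero-point step; the 4,114 computed reactions from one molecule with no hydrogen among the atoms whose bonds form or break have a median of -1.8 kcal/mol, with the first tenth at -3.3 kcal/mol and the last at -0.8 kcal/mol: it lies between the two tenths. -6.3 kcal/mol is the second reaction's zero-point step; the 2,905 computed reactions from one molecule with a hydrogen among the atoms whose bonds form or break have a median of -3.7 kcal/mol, with the first tenth at -5.5 kcal/mol and the last at -2.6 kcal/mol: it lies below the first.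

What does the change of standard state do?

From 1 atm to 1 M neither free-energy barrier moves: in each reaction one species becomes one saddle point.

Which barrier stands where at the two ends of the ladder? Computed for this pair, in electronic energy the two barriers lie within 1.0 kcal/mol of each other; in free energy (low modes after Grimme, 1 M) the first reaction's is the higher by 3.0 kcal/mol.

How often do pairs of this kind behave this way? Here the zero-point step is the lower where a hydrogen is among the atoms whose bonds form or break, as in 82 of 100 pairs of this kind.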